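`COC(C[C@@:3]1([F:8])[N:2]=[N:9]1)OC`

A: The same in both reactions: a three-membered ring of C3, N2 and N9, with a double bond between N2 and N9, fluorine F8 on C3, and a methylene carbon as the other substituent on C3. Drawn for the dimethoxymethyl member, the step is `COC(C[C@@:3]1([F:8])[N:2]=[N:9]1)OC>>COC(C[C:3][F:8])OC.[N:2]#[N:9]`. The cyano member starts from `N#CCC1(F)N=N1`.

B: Which bonds change as drawn?

A: C3-N2 breaks and C3-N9 breaks, in the same step. N2 and N9 leave as dinitrogen, drawn with a triple bond, and C3 remains attached to F8 and the methylene carbon.

B: And the one change between the two?

A: The group on that methylene carbon. One member carries a dimethoxymethyl group there, a carbon with two methoxy oxygens and one hydrogen; the other carries a cyano group, a carbon triple-bonded to nitrogen. The methylene carbon is bonded to C3. The varied group is attached to no atom that loses a bond; it sits one carbon away from C3.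

B: Then two questions are open. Does a group at that position reach the barrier at all? And does it reach the two breaking bonds at the saddle point?

A: Energies first: here the level is ωB97M-V/def2-TZVP//B3LYP-D3(BJ)/def2-SVP in the gas phase, energies are told in electronic energy and a barrier is measured from the reactant at its lowest located minimum, save where something else is named. In the calculation, from the cyano member to the dimethoxymethyl member the barrier in electronic energy above the reactant at its lowest located minimum at ωB97M-V/def2-TZVP//B3LYP-D3(BJ)/def2-SVP in the gas phase goes up by 1.3 kcal/mol, from 36.7 kcal/mol to 38.0 kcal/mol.

B: Now the transition states. What frame do we read them in?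

A: Bond orders are Wiberg bond orders in the IAO basis, at B3LYP-D3(BJ)/def2-SVP, and the transition state is early in both members.

B: How long is C3-N9 in each member?

A: C3-N9 at the transition state of the dimethoxymethyl member, 2.03 Å, is longer than that bond at the transition state of the cyano member, 1.99 Å.

B: What about C3-N2, and the way the two breaking bonds change as a pair?

A: The two members are about the same in the C3-N2 distance, the mean share of their change in bond order that the two breaking bonds have made and the synchronicity, all at the transition state.

B: Inside each member, how do the two distances stand against each other?

A: For the dimethoxymethyl group, C3-N9 at the transition state of the dimethoxymethyl member, 2.03 Å, is longer than C3-N2, 1.73 Å. For the cyano group, C3-N9 at the transition state of the cyano member, 1.99 Å, is longer than C3-N2, 1.70 Å.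

B: Where does the step end, with dinitrogen gone and C3 left with its two substituents?

A: The separated products give this comparison: the reaction energy in electronic energy between the separate, relaxed molecules of the two sides at ωB97M-V/def2-TZVP//B3LYP-D3(BJ)/def2-SVP in the gas phase for the dimethoxymethyl member, 8.4 kcal/mol, is higher than that for the cyano member, 5.9 kcal/mol.

B: And the barriers at the level that supplied the geometries?

A: The barrier in electronic energy above the reactant at its lowest located minimum at B3LYP-D3(BJ)/def2-SVP in the gas phase for the cyano member, 36.3 kcal/mol, and that for the dimethoxymethyl member, 36.9 kcal/mol, are about the same.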